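I keep seeing different barriers quoted for `C1CC1[N+:7](=[CH2:6])[O-:9].CC[C:2](C(F)(F)F)=[O:4]>>CC[C@:2]1(C(F)(F)F)[O:9][N:7](C2CC2)[CH2:6][O:4]1`: which number is the barrier?

Start with the bonds. Two bonds have to be made, C6-O4 and O9-C2. C6-N7 drops to a single bond, and O4-C2 drops to a single bond. C2 carries the ethyl and trifluoromethyl groups, and N7 carries the cyclopropyl ring. The drawn product holds a five-membered ring of C2, O9, N7, C6 and O4.

The step drawn here, read from left to right, is a 1,3-dipolar cycloaddition of a nitrone to a carbonyl group.

Every number you have seen belongs to one saddle point. How high does it stand? How far does the number move with the kind of energy, with the level and with the medium?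

Let us fix the convention: the level is ωB97M-V/def2-TZVP//B3LYP-D3(BJ)/def2-SVP in the gas phase and the energies are given in electronic energy, unless something else is named; a barrier is counted from the separated molecules. Here the step has a 4.1 kcal/mol barrier in electronic energy above the separated molecules at ωB97M-V/def2-TZVP//B3LYP-D3(BJ)/def2-SVP in the gas phase.

Now go through the kinds of energy, one at a time. Next along the line comes a 6.0 kcal/mol barrier in electronic energy with zero-point energy above the separated molecules at ωB97M-V/def2-TZVP//B3LYP-D3(BJ)/def2-SVP in the gas phase. The enthalpy of activation is the heat content of the saddle point minus that of the separated molecules, which brings in vibrational and thermal energy and the pressure-volume term. For this kind, the step shows a 5.2 kcal/mol barrier in enthalpy above the separated molecules at ωB97M-V/def2-TZVP//B3LYP-D3(BJ)/def2-SVP in the gas phase. The free energy comes next, with a 20.3 kcal/mol barrier in free energy (harmonic, 1 atm) above the separated molecules at ωB97M-V/def2-TZVP//B3LYP-D3(BJ)/def2-SVP in the gas phase. Give the low modes their own treatment and the figure reads as a 20.5 kcal/mol barrier in free energy (low modes after Grimme, 1 atm) above the separated molecules at ωB97M-V/def2-TZVP//B3LYP-D3(BJ)/def2-SVP in the gas phase. The standard state remains as a choice, and there the calculation arrives at an 18.4 kcal/mol barrier in free energy (harmonic, 1 M) above the separated molecules at ωB97M-V/def2-TZVP//B3LYP-D3(BJ)/def2-SVP in the gas phase, or at an 18.6 kcal/mol barrier in free energy (low modes after Grimme, 1 M) above the separated molecules at ωB97M-V/def2-TZVP//B3LYP-D3(BJ)/def2-SVP in the gas phase.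

Keep the geometries and swap the level: how far does the barrier move? Side by side, the barrier in electronic energy above the separated molecules in the gas phase, always with the saddle point and the minima on both sides as optimised at B3LYP-D3(BJ)/def2-SVP, comes to 2.6 kcal/mol at B3LYP-D3(BJ)/def2-SVP, 8.8 kcal/mol at B3LYP-D3(BJ)/def2-TZVP, 3.6 kcal/mol at M06-2X/6-311+G(d,p), 5.1 kcal/mol at M06-2X/def2-TZVP and 4.1 kcal/mol at ωB97M-V/def2-TZVP. Taking the levels one at a time, in electronic energy in the gas phase, the change from B3LYP-D3(BJ)/def2-SVP to B3LYP-D3(BJ)/def2-TZVP//B3LYP-D3(BJ)/def2-SVP raises the barrier, counted from the separated molecules, by 6.2 kcal/mol. For the next one, in electronic energy in the gas phase, the change from B3LYP-D3(BJ)/def2-SVP to M06-2X/6-311+G(d,p)//B3LYP-D3(BJ)/def2-SVP moves the barrier, counted from the separated molecules, by 1.0 kcal/mol, which counts as about the same. For the last of them, in electronic energy in the gas phase, the change from B3LYP-D3(BJ)/def2-SVP to M06-2X/def2-TZVP//B3LYP-D3(BJ)/def2-SVP raises the barrier, counted from the separated molecules, by 2.5 kcal/mol.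

What about a surrounding medium? Two media and two continuum models remain. Going from the gas phase to a conductor-like polarizable continuum model of acetonitrile at B3LYP-D3(BJ)/def2-SVP, in electronic energy, raises the barrier, counted from the separated molecules, by 1.9 kcal/mol. Similarly for the second model, going from the gas phase to the SMD (solvation model based on density) continuum model of acetonitrile at B3LYP-D3(BJ)/def2-SVP, in electronic energy, raises the barrier, counted from the separated molecules, by 1.2 kcal/mol. The other medium comes next: going from the gas phase to a conductor-like polarizable continuum model of toluene at B3LYP-D3(BJ)/def2-SVP, in electronic energy, moves the barrier, counted from the separated molecules, by 1.0 kcal/mol, which counts as about the same. With its second model, going from the gas phase to the SMD (solvation model based on density) continuum model of toluene at B3LYP-D3(BJ)/def2-SVP, in electronic energy, raises the barrier, counted from the separated molecules, by 1.3 kcal/mol.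

Where does the step lead?

The step has a reaction energy in electronic energy between the minima at the two ends of the path at B3LYP-D3(BJ)/def2-SVP in the gas phase that comes to -8.8 kcal/mol.

It also has a reaction energy in electronic energy between the minima at the two ends of the path at ωB97M-V/def2-TZVP//B3LYP-D3(BJ)/def2-SVP in the gas phase that comes to -15.1 kcal/mol.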